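`C=C[N+:9](C)([O-:7])[C:5](C)(C)C`

Student: In this rearrangement the tert-butyl group changes its partner from nitrogen to oxygen; how do I think that through from the drawing?

Tutor: Name the bonds that change. C5-O7 forms and C5-N9 breaks. Nothing else in the drawing has to be made or lost. The reactant is `C=C[N+:9](C)([O-:7])[C:5](C)(C)C` and the product is `C=C[N:9](C)[O:7][C:5](C)(C)C`. In the reactant N9 carries four substituents: a vinyl group, a methyl group, the oxide oxygen O7 and the quaternary carbon C5 with its three methyl groups. N9 bears a formal positive charge there and O7 a formal negative one. In the product both formal charges are gone, and O7 stands between N9 and C5. The nitrogen-oxygen bond is drawn single on both sides, so O7 and N9 are neighbours throughout, and the three reacting atoms form a ring of three at the saddle point.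

That leaves several things open. How long are the two bonds to C5 at the saddle point? Which of them has changed to the greater extent? How is the charge spread over the three atoms?

On geometry, the calculation gives C5-O7 at 2.18 Å and C5-N9 at 2.15 Å at the transition state. To say how far a bond has changed we need a convention: bond orders are Wiberg bond orders in the IAO basis and charges are IAO charges, at B3LYP-D3(BJ)/def2-SVP on the data set's geometries. With it the calculation gives a C5-O7 bond order of 0.25 at the transition state and a C5-N9 bond order of 0.27. On how far each has come: C5-O7 has made 22% of its change in bond order, and C5-N9 has made 68% of its change in bond order. Comparing the two, at the transition state, C5-O7 is less advanced than C5-N9. On the saddle point as a whole, on average the two forming and breaking bonds stand at 45% of their change in bond order at the transition state, and the transition state is central.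

Now the charges on the ring of three. The calculation puts C5 with a charge of 0.30 e at the transition state, O7 with a charge of -0.64 e and N9 with a charge of 0.04 e.

Only now do we ask about energy. A word on the convention: energies are given in electronic energy at B3LYP-D3/TZVP in the gas phase, unless something else is named, and a barrier is counted from the reactant as the data set optimised it on its own. The saddle point and the energies, at B3LYP-D3/TZVP, come from the RGD1 data set, which assigned the saddle point to this reaction with a trained classifier and reports no path followed from it at a DFT level; ours, on the data set's geometries, are the bond orders and charges, at B3LYP-D3(BJ)/def2-SVP. How high is the climb? The calculation gives a barrier in electronic energy at B3LYP-D3/TZVP in the gas phase (above the reactant as the data set optimised it on its own) that comes to 43.4 kcal/mol. How do the two sides compare? The calculation gives a reaction energy of -23.0 kcal/mol in electronic energy at B3LYP-D3/TZVP in the gas phase (between the molecules of the two sides, each as the data set optimised it on its own). And for the way back, the calculation gives a reverse barrier in electronic energy at B3LYP-D3/TZVP in the gas phase (above the product as the data set optimised it on its own) that comes to 66.4 kcal/mol.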